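`FC(F)(F)[C:6]#[N+:5][O-:3].c1coc([C:1]#[N:9])n1`

What exactly changes between the two molecules on the left of this reaction and the one on the right?

Start with the groups at the reacting atoms: a trifluoromethyl group sits on C6 of the nitrile oxide `FC(F)(F)[C:6]#[N+:5][O-:3]`, and an oxazole ring, joined through the carbon between its oxygen and its nitrogen, sits on C1 of the nitrile `c1coc([C:1]#[N:9])n1`. The right side is one molecule, the oxadiazole `FC(F)(F)[c:6]1[n:5][o:3][c:1](-c2ncco2)[n:9]1`. The step drawn here, read from left to right, is a 1,3-dipolar cycloaddition of a nitrile oxide to a nitrile.

In the nitrile oxide, C6 is triply bonded to N5, N5 carries a formal positive charge, and O3, bonded to N5, carries a formal negative charge. In the nitrile, C1 is triply bonded to N9, and N9 has no other neighbour. Two bonds are new on the product side: C6-N9 joins the carbon of the nitrile oxide to the nitrogen of the nitrile, and O3-C1 joins the oxygen of the nitrile oxide to the carbon of the nitrile. No connection between atoms is gone: C6-N5 and N9-C1, triple on the left, stand as ring bonds on the right. The formal charges of N5 and O3 are absent from the product as drawn. The new ring holds five atoms: C6, N5 and O3 from the nitrile oxide, C1 and N9 from the nitrile.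

A reaction energy is the difference between the separate, relaxed molecules of the two sides; all energies are electronic energies in the gas phase; one set of geometries, optimised at B3LYP-D3(BJ)/def2-SVP, serves both levels. For this step the calculation gives a reaction energy of -59.6 kcal/mol at B3LYP-D3(BJ)/def2-SVP and of -65.0 kcal/mol at ωB97M-V/def2-TZVP: a shift of -5.4 kcal/mol. Within the class, over 66 counted steps, the median shift is -4.7 kcal/mol and eight of ten fall between -5.3 kcal/mol and -3.6 kcal/mol; this step, one of those counted, lies under that span. For a further step in this class, take 4.7 kcal/mol off its reaction energy at B3LYP-D3(BJ)/def2-SVP to estimate the one at ωB97M-V/def2-TZVP; 1.1 kcal/mol is the margin (how far that span reaches from its median); the margin is on the shift between the two levels alone, not on how accurate either level is. On this step: -59.6 kcal/mol less 4.7 kcal/mol gives -64.3 kcal/mol; at ωB97M-V/def2-TZVP the calculation gives -65.0 kcal/mol; the two values lie 0.7 kcal/mol apart, inside the margin; a step beyond the span's end nearer the median can still lie inside the margin, which is the span's longer side.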